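The first thought on seeing the structures would be of one acetyl group between two oxygens. The structures are these: `C[C:3](=O)[O:8]/[C:6](C)=[CH:7]\[C:5](c1cccc(F)c1)=[O:9]>>C[C:3](=O)[O:9]/[C:5](c1cccc(F)c1)=[CH:7]\[C:6](C)=[O:8]`

The step drawn here, read from left to right, is a 1,5-shift of an acyl group between the two oxygens of an enol ester of a 1,3-dicarbonyl compound.

Which bonds have to change? On the left C3 is bonded to O8, the oxygen on C6, and O9 is the ketone oxygen on C5, the carbon that bears the ring with the fluorine. On the right C3 is bonded to O9, and O8 is the ketone oxygen on C6. So O9-C3 forms and O8-C3 breaks. In the same step C5-C7 rises to a double bond and C6-O8 rises to a double bond, while O9-C5 drops to a single bond and C7-C6 drops to a single bond.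

What would the transition state look like to someone with only these drawings? The forecaster pictured C3 going roughly tetrahedral as the two carbon-oxygen bonds were partly made and partly broken at once. The forecaster reasoned that both ends were conjugated enol esters and would lie close in energy. It reasoned that the aryl ring on C5 should favour the product slightly, and that this should not pull the transition state from the middle. The forecaster expected a central transition state. Both carbon-oxygen bonds were expected to be stretched beyond a normal single bond and still clearly bonding, with the breaking O8-C3 marginally longer than the forming O9-C3.

How hard would the shift be? The forecaster thought it would not be easy. It reasoned that the acetyl carbon would have to bend out of conjugation and that the ester group would give up part of its stabilisation. The forecaster concluded that this cost would set the barrier in free energy.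

Now the lengths. The calculation starts from O8-C3 measuring 1.39 Å at the reactant end of the path and ends with O9-C3 measuring 1.39 Å at the product end of the path. The bond that breaks shows O8-C3 measuring 1.75 Å at the transition state. The forecast of 1.90 Å for O8-C3 is 0.15 Å longer than the calculated value and counts as a hit. The bond that forms shows O9-C3 measuring 1.74 Å. The forecast of 1.86 Å for O9-C3 is 0.12 Å longer than the calculated value and counts as a hit.

By bond order is meant the Wiberg bond order in the IAO basis, by charge the IAO charge, at B3LYP-D3(BJ)/def2-SVP. With that measure, how far has each bond come? In the transition state the two bonds carry a bond order of 0.47 for O9-C3 at the transition state and a bond order of 0.47 for O8-C3. O9-C3 stands at 49% of its change in bond order, and O8-C3 stands at 52% of its change in bond order. On average the two forming and breaking bonds stand at 51% of their change in bond order, and the computed structure has a synchronicity of 0.96 at the transition state. As to its place on the path, the blind forecast that the transition state would be central holds: this is a central transition state.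

What kind of path is it? The path runs in one stage, and the transition state carries a single imaginary frequency of 371i cm-1. Along the path O8-C3 and O9-C3 change together. Of the stretching of the two forming and breaking bonds in the imaginary mode, O9-C3 makes up 47%. Of the stretching of the two forming and breaking bonds in the imaginary mode, O8-C3 makes up 53%.

The rest of the framework comes into view at the same point. The carbon chain between the oxygens shows a bond order of 1.34 for C5-C7 at the transition state and a bond order of 1.35 for C7-C6. The two outer carbon-oxygen bonds show a bond order of 1.40 for C6-O8 and a bond order of 1.37 for O9-C5.

Where does the charge sit? The oxygen that lets go of the acetyl carbon pairs O8 with a charge of -0.33 e at the reactant end of the path with O8 with a charge of -0.39 e at the transition state. Its partner pairs O9 with a charge of -0.44 e at the reactant end of the path with O9 with a charge of -0.39 e at the transition state. For the acetyl carbon the pair is C3 with a charge of 0.54 e at the reactant end of the path and C3 with a charge of 0.55 e at the transition state.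

What does the shift cost? Unless something else is named, an energy here is a free energy (harmonic, 1 atm) at ωB97M-V/def2-TZVP on geometries from B3LYP-D3(BJ)/def2-SVP in the gas phase, and a barrier is counted from the minimum at the reactant end of the path. Between the two ends the calculation gives a 0.4 kcal/mol reaction energy in free energy (harmonic, 1 atm) between the minima at the two ends of the path at ωB97M-V/def2-TZVP//B3LYP-D3(BJ)/def2-SVP in the gas phase. For the climb itself the computed figure is a 15.0 kcal/mol barrier in free energy (harmonic, 1 atm) above the minimum at the reactant end of the path at ωB97M-V/def2-TZVP//B3LYP-D3(BJ)/def2-SVP in the gas phase. The blind forecast of 29.0 kcal/mol for the barrier in free energy (harmonic, 1 atm) above the minimum at the reactant end of the path at ωB97M-V/def2-TZVP//B3LYP-D3(BJ)/def2-SVP in the gas phase lies 14.0 kcal/mol over the calculated value.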